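Which bonds have to go in `O=[S:2]1(=O)[CH2:4][CH:5]=[CH:8][C@@H:3]1Br>>O=[S:2]=O.Br/[CH:3]=[CH:8]/[CH:5]=[CH2:4]`? C4-S2 breaks and C3-S2 breaks. C4-C5 rises to a double bond, C8-C3 rises to a double bond, and C5-C8 drops to a single bond. The drawn ring holds five atoms: S2, C4, C5, C8 and C3, with the bromine on C3. Sulfur leaves with its two oxygens, and the four carbons stay behind as an open chain.

As drawn, from left to right, this step is a cheletropic loss of sulfur dioxide from a 3-sulfolene to a diene.

Before trusting any single figure for the barrier, a sceptic needs three things settled. Where does the count start? Does the figure survive a change of level on the same geometries? Does a surrounding continuum move it?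

The convention has to come before the figure. Barriers are counted from the reactant at its lowest located minimum; unless something else is named they are given in electronic energy, in the gas phase, at ωB97M-V/def2-TZVP//B3LYP-D3(BJ)/def2-SVP.

On that convention the calculation arrives at a barrier in electronic energy above the reactant at its lowest located minimum at ωB97M-V/def2-TZVP//B3LYP-D3(BJ)/def2-SVP in the gas phase that comes to 31.4 kcal/mol.

Only one molecule stands on the left, so there is no pair of partners to separate. The path still has a minimum of its own at the reactant end, and that is a second possible start. For that start the computed figure is a barrier in electronic energy above the minimum at the reactant end of the path at ωB97M-V/def2-TZVP//B3LYP-D3(BJ)/def2-SVP in the gas phase that comes to 31.3 kcal/mol.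

Now the same structures, taken through other levels. With the saddle point and the minima on both sides kept as optimised at B3LYP-D3(BJ)/def2-SVP, the barrier in electronic energy above the reactant at its lowest located minimum in the gas phase comes to 18.0 kcal/mol at B3LYP-D3(BJ)/def2-SVP, 19.6 kcal/mol at B3LYP/6-31G(d), 27.6 kcal/mol at M06-2X/6-31G(d) and 31.4 kcal/mol at ωB97M-V/def2-TZVP.

What has to be known next is the shift of each of two levels against the level of the geometries. Set against B3LYP-D3(BJ)/def2-SVP, B3LYP/6-31G(d)//B3LYP-D3(BJ)/def2-SVP raises the barrier, counted from the reactant at its lowest located minimum, by 1.7 kcal/mol, both in electronic energy in the gas phase. The second shift belongs beside it. Set against B3LYP-D3(BJ)/def2-SVP, M06-2X/6-31G(d)//B3LYP-D3(BJ)/def2-SVP raises the barrier, counted from the reactant at its lowest located minimum, by 9.7 kcal/mol, both in electronic energy in the gas phase.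

What of the surroundings? Two continuum models of one solvent come first.

Going from the gas phase to a conductor-like polarizable continuum model of acetonitrile at B3LYP-D3(BJ)/def2-SVP, in electronic energy, raises the barrier, counted from the reactant at its lowest located minimum, by 1.5 kcal/mol. Going from the gas phase to the SMD (solvation model based on density) continuum model of acetonitrile at B3LYP-D3(BJ)/def2-SVP, in electronic energy, raises the barrier, counted from the reactant at its lowest located minimum, by 1.4 kcal/mol.

Then come two models of another solvent.

Going from the gas phase to a conductor-like polarizable continuum model of toluene at B3LYP-D3(BJ)/def2-SVP, in electronic energy, moves the barrier, counted from the reactant at its lowest located minimum, by 0.9 kcal/mol, which counts as about the same. Going from the gas phase to the SMD (solvation model based on density) continuum model of toluene at B3LYP-D3(BJ)/def2-SVP, in electronic energy, moves the barrier, counted from the reactant at its lowest located minimum, by 0.6 kcal/mol, which counts as about the same.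

One question remains: where does the step end up? The path closes with a reaction energy of -0.3 kcal/mol in electronic energy between the minima at the two ends of the path at B3LYP-D3(BJ)/def2-SVP in the gas phase. The same two minima carry a reaction energy of 11.3 kcal/mol in electronic energy between the minima at the two ends of the path at ωB97M-V/def2-TZVP//B3LYP-D3(BJ)/def2-SVP in the gas phase.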